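`CC(C)=[C:3]=[C:8]=[C:2](C)[NH2:4]`

Let us start with what sits where on the board. C2 carries a methyl group and the amino group, whose nitrogen is N4. C8, the neighbour of C2 along the chain, carries no group at all. C3, the neighbour of C8, carries no group either, and beyond it stands a carbon with two methyl groups. That makes three double bonds in a row, with C3 and C8 as the two inner carbons. Written out, the step on the board is `CC(C)=[C:3]=[C:8]=[C:2](C)[NH2:4]>>CC(C)=[C:3]1[C-:8]=[C:2](C)[NH2+:4]1`.

What can we read from the drawing? The new bond is N4-C3. In the reactant, C2 and C8 stand between those two atoms. C8-C3 drops to a single bond. The drawn product holds a four-membered ring. N4 keeps its two hydrogens and takes a formal positive charge, while C8 takes a formal negative charge. The molecule as a whole stays neutral.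

What would the structures alone lead us to? The forecaster reasoned that closing the ring would force the chain of C3, C8 and C2 from straight to bent. It reasoned that the nitrogen would have to pyramidalize as well. The forecaster argued that the negative charge on C8 would have no withdrawing neighbour, and that nothing around the molecule would support the separated charges. The forecaster expected the product to lie high above the reactant, and it reasoned that the transition state would therefore be late. The forecaster pictured bending and bond formation as a single motion that would pass through one transition state with no hidden intermediate. The forecaster judged that these costs would fix the height of the barrier.

Now we walk along the path. Unless something else is named, an energy here is an electronic energy at B3LYP-D3(BJ)/def2-SVP in the gas phase, and a barrier is counted from the minimum at the reactant end of the path. The bond orders are of Wiberg's kind, in the IAO basis.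

The atoms to watch are N4 and C3, with the energy written beside them. 2% into the stretch of the path in which the bonds change, the electronic energy at B3LYP-D3(BJ)/def2-SVP in the gas phase stands at 46.7 kcal/mol above the minimum at the reactant end of the path; N4-C3 is 2.34 Å long (bond order 0.07).

How high does the path reach? The calculation finds a barrier in electronic energy above the minimum at the reactant end of the path at B3LYP-D3(BJ)/def2-SVP in the gas phase that comes to 60.7 kcal/mol. Next to that figure we write a barrier in electronic energy above the minimum at the reactant end of the path at ωB97M-V/def2-TZVP//B3LYP-D3(BJ)/def2-SVP in the gas phase that comes to 55.5 kcal/mol. The blind forecast of 50.0 kcal/mol for the barrier in electronic energy above the minimum at the reactant end of the path at B3LYP-D3(BJ)/def2-SVP in the gas phase lies 10.7 kcal/mol under the calculated value.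

Where on the path does the saddle point stand? The transition state lies at 70% of the stretch of the path in which the bonds change. For the new bond, N4-C3 reaches half of its change at 59% of that stretch. The blind forecast that the transition state would be late holds: judged by how far the bond changes have come, the transition state is late.

The shape of the profile is the next item on the board. The forecast that the path would run in one stage holds: the path runs in one stage.

We go on past the saddle point and look at N4 and C3 once more. 76% into the stretch of the path in which the bonds change, the electronic energy at B3LYP-D3(BJ)/def2-SVP in the gas phase stands at 60.5 kcal/mol above the minimum at the reactant end of the path; N4-C3 is 1.79 Å long (bond order 0.62). At 76% of that stretch the path is not yet at its end: the energy there lies 3.5 kcal/mol above the minimum at the product end of the path. The step comes with a 57.0 kcal/mol reaction energy in electronic energy between the minima at the two ends of the path at B3LYP-D3(BJ)/def2-SVP in the gas phase.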